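`COc1cccc([C:7]2=[C:1](Cl)[CH2:9][O:5][C:4](=O)[CH2:2]2)c1`

A chlorine atom sits on C1 and a methoxy-substituted benzene ring sits on C7, the two carbons of the ring double bond in the step drawn as `COc1cccc([C:7]2=[C:1](Cl)[CH2:9][O:5][C:4](=O)[CH2:2]2)c1>>COc1cccc([C:7]([C:1](Cl)=[CH2:9])=[CH2:2])c1.O=[C:4]=[O:5]`. The step drawn here, read from left to right, is a retro-hetero-Diels-Alder loss of carbon dioxide from a 3,6-dihydro-2-pyranone to a diene.

The reactant `COc1cccc([C:7]2=[C:1](Cl)[CH2:9][O:5][C:4](=O)[CH2:2]2)c1` is a six-membered cyclic ester, and its ring runs from C7 through C1, C9, O5, C4 and C2 back to C7. The methoxy group stands meta to the ring carbon that is bonded to C7. C1 is bonded to the methylene carbon C9, which carries the ring oxygen O5. C7 is bonded to the methylene carbon C2, which carries the carbonyl carbon C4. C4 bears a doubly bonded oxygen outside the ring and is singly bonded to O5.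

The product side holds two separate molecules. One is the open-chain diene `COc1cccc([C:7]([C:1](Cl)=[CH2:9])=[CH2:2])c1`, in which C2 and C9 are terminal methylene carbons, with two hydrogens each. The other is carbon dioxide, `O=[C:4]=[O:5]`, made up of C4, O5 and the carbonyl oxygen of the reactant.

Two bonds of the ring break: C2-C4, between a methylene carbon and the carbonyl carbon, and C9-O5, between a methylene carbon and the ring oxygen. C2-C7 rises to a double bond. C1-C9 rises to a double bond as well. C7-C1 drops to a single bond. O5-C4 rises to a double bond.

A reaction energy is the difference between the separate, relaxed molecules of the two sides; the energies are electronic, in the gas phase; both levels are run on one set of geometries, from B3LYP-D3(BJ)/def2-SVP. This step's reaction energy is -0.8 kcal/mol at B3LYP/def2-SVP and 3.5 kcal/mol at B3LYP-D3(BJ)/def2-SVP: a shift of +4.3 kcal/mol; so the reaction energy changes sign with the level. Over 492 counted steps of this class, the median shift is +4.3 kcal/mol, with eight of ten between +3.6 kcal/mol and +5.9 kcal/mol; among those counted, this step lies inside that span. With a further step of this class in hand, add 4.3 kcal/mol to the value at B3LYP/def2-SVP, and the result estimates that step's reaction energy at B3LYP-D3(BJ)/def2-SVP, give or take 1.6 kcal/mol (how far that span reaches from its median); the margin is on the shift between the two levels alone, not on how accurate either level is. Worked on this step, -0.8 kcal/mol plus 4.3 kcal/mol makes 3.5 kcal/mol: the value at B3LYP-D3(BJ)/def2-SVP, to the tenth.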